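The reacting atoms form a ring of six atoms at the saddle point of the step `C[C@H:1](F)[CH2:3][O:9][CH:4]=[O:2]>>C[C:1](F)=[CH2:3].[O:9]=[CH:4][OH:2]`. The step drawn here, read from left to right, is an ester pyrolysis (syn elimination of an acid from a carboxylic or carbonic ester). At the saddle point that ring runs from H1 through C1, C3, O9, C4 and O2 back to H1.

The reactant `C[C@H:1](F)[CH2:3][O:9][CH:4]=[O:2]` is an ester of formic acid, and a single molecule stands on the left of the arrow. Its acid part is the formyl group: C4 carries a hydrogen of its own, a double bond to O2 and a single bond to O9. Its alcohol part is a chain of three carbons. O9 is attached to C3, a methylene carbon, and C3 is attached to C1. As drawn, C1 is a stereocentre with four different substituents: a methyl group, a fluorine atom, H1 and C3. H1 therefore sits on the carbon that carries the fluorine. The methyl group, the fluorine atom and the hydrogen on C4 are not among the reacting atoms.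

One bond forms: H1-O2, between the hydrogen on C1 and the carbonyl oxygen of the ester group. Two bonds break: H1-C1 and C3-O9. These two are the links that tie the alkene part of the reactant to the acid part. C1-C3 rises to a double bond. O9-C4 rises to a double bond. C4-O2 drops to a single bond. The carbon-fluorine bond is untouched as drawn, and so are the bond from C1 to the methyl group and the bond from C4 to its hydrogen.

The step leaves two molecules, the alkene `[CH2:3]=[C:1](C)F` and formic acid `[O:9]=[CH:4][OH:2]`. New in the alkene is the double bond between C1 and C3: C1 now bears the methyl group and the fluorine atom and is a stereocentre no more. New in the acid is the hydroxyl group, with the former H1 on O2, and O9 is now the carbonyl oxygen on C4.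

Counted from the reactant at its lowest located minimum; in this class one molecule passes through the saddle point; all at B3LYP-D3(BJ)/def2-SVP, geometries and harmonic frequencies too, as an ideal gas at 298.15 K and 1 atm. From electronic to Gibbs free energy a barrier adds three changes: zero-point energy, thermal enthalpy, and entropy times minus the temperature. The barrier goes from 53.8 kcal/mol in electronic energy to 49.1 kcal/mol in free energy: by -4.7 kcal/mol. Four in five of 208 counted reactions of the class show a correction from -5.8 kcal/mol to -3.8 kcal/mol, median -4.8 kcal/mol; here it lies inside that range. Among these reactions a correction of -4.8 kcal/mol brought the electronic barrier to the one in free energy, within a margin of 1.0 kcal/mol, in at least four cases in five. Here: 53.8 kcal/mol less 4.8 kcal/mol leaves 49.0 kcal/mol, against 49.1 kcal/mol computed: 0.1 kcal/mol apart, inside the margin.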